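Bonds to make and break, as labelled in `C[C@H](c1ccc(Br)cc1)[CH:7]=[O+:8][BH3-:1]>>C[C@H](c1ccc(Br)cc1)[CH2:7][O:8][BH2:1]`: H1-C7 and B1-H1. As drawn, from left to right, this step is a hydride shift from boron to carbon in the Lewis adduct of a borane and a carbonyl compound.

Left side, `[BH3-:1][O+:8]=[CH:7][C@H](C)c1ccc(Br)cc1`: an aldehyde with a borane on its carbonyl oxygen. C7 bears one hydrogen, has a double bond to O8, and is attached to a stereocentre carrying a methyl group, a hydrogen and a para-bromophenyl ring. O8 has the formal plus charge. B1 has the formal minus charge and three hydrogens, H1 among them. B1 and C7 are both bonded to O8, and H1 passes between these two neighbours of O8.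

Right side, `[BH2:1][O:8][CH2:7][C@H](C)c1ccc(Br)cc1`: an alkoxyborane with no formal charges. H1-C7 forms, which gives C7 two hydrogens. B1-H1 breaks, and B1 has three bonds left, to two hydrogens and O8. C7-O8 drops to a single bond.

Barriers are heights above the reactant at its lowest located minimum; the barriers told here are electronic energies, all at B3LYP-D3(BJ)/def2-SVP; the structures are the gas-phase ones throughout, and a solvent model is laid on them in single-point calculations. From a conductor-like polarizable continuum model of acetonitrile to the SMD (solvation model based on density) continuum model of acetonitrile this step's barrier goes from 19.6 kcal/mol to 19.9 kcal/mol: the change of model shifts the barrier by +0.3 kcal/mol. With 257 steps of this class counted, the barrier shifts by a median of +0.6 kcal/mol, in eight of ten steps by +0.3 kcal/mol to +0.8 kcal/mol; this step, itself counted, lies at the lower edge of that span. For a further step that belongs to this class, the barrier in the SMD model of acetonitrile is estimated as the one in the conductor-like model of acetonitrile plus 0.6 kcal/mol; the margin that goes with the estimate is 0.3 kcal/mol, the farthest that the span runs from its median; what the margin covers is the shift's spread among the counted steps, not a model's error. Taking this step as the case, 19.6 kcal/mol plus 0.6 kcal/mol is 20.2 kcal/mol; the barrier computed in the SMD model of acetonitrile is 19.9 kcal/mol, a distance of 0.3 kcal/mol, inside the margin; with nothing added the gap would be the same, 0.3 kcal/mol.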